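The bonds change in a ring of five reacting atoms at the saddle point, and the step as drawn is `C[CH:3]=[N+:9]=[N-:1].COC[C:4]1=[CH:8]CCC1>>COC[C@@:4]12CCC[C@@H:8]1[N:1]=[N:9][C@@H:3]2C`. Those atoms are C3, N9 and N1 of the diazo compound and C4 and C8 of the alkene. As drawn, from left to right, this step is a 1,3-dipolar cycloaddition of a diazo compound to an alkene.

Reading the drawing, the diazo carbon C3 carries a methyl group and one hydrogen. C4 carries the methoxymethyl group, C8 carries one hydrogen, and both sit in a five-membered carbon ring. Two bonds form: C3-C4 and N1-C8. C3-N9 drops to a single bond, and C4-C8 drops to a single bond. The product has a new five-membered ring fused to the carbon ring, and the methoxymethyl group stands on a ring-fusion carbon.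

The saddle point and the minima on both sides were optimised at B3LYP-D3(BJ)/def2-SVP, and every other level below is a single point on those structures. As someone who wants to make this bicycle, I have two questions. How high is the barrier to bringing these two molecules through that ring? And how far does that number differ from level to level on the same structures?

Here the level is B3LYP-D3(BJ)/def2-SVP in the gas phase, energies are told in electronic energy and a barrier is measured from the separated molecules, save where something else is named. The geometry's own level gives a 10.7 kcal/mol barrier at B3LYP-D3(BJ)/def2-SVP in the gas phase, in electronic energy, above the separated molecules. Next in the calculation comes a 19.6 kcal/mol barrier at B3LYP/6-31G(d)//B3LYP-D3(BJ)/def2-SVP in the gas phase, in electronic energy, above the separated molecules. Two levels then share a name and differ in basis set. The first of them yields a 10.4 kcal/mol barrier at PBE0-D3(BJ)/def2-SVP//B3LYP-D3(BJ)/def2-SVP in the gas phase, in electronic energy, above the separated molecules. The second yields a 12.9 kcal/mol barrier at PBE0-D3(BJ)/def2-TZVP//B3LYP-D3(BJ)/def2-SVP in the gas phase, in electronic energy, above the separated molecules. The last level gives a 16.6 kcal/mol barrier at ωB97X-D/def2-TZVP//B3LYP-D3(BJ)/def2-SVP in the gas phase, in electronic energy, above the separated molecules.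

Now the reaction energies, in the same order. The geometry's own level has a reaction energy of -37.4 kcal/mol at B3LYP-D3(BJ)/def2-SVP in the gas phase, in electronic energy, between the separate, relaxed molecules of the two sides. Next stands a reaction energy of -31.1 kcal/mol at B3LYP/6-31G(d)//B3LYP-D3(BJ)/def2-SVP in the gas phase, in electronic energy, between the separate, relaxed molecules of the two sides. The pair with a shared name has a reaction energy of -45.3 kcal/mol at PBE0-D3(BJ)/def2-SVP//B3LYP-D3(BJ)/def2-SVP in the gas phase, in electronic energy, between the separate, relaxed molecules of the two sides, and then a reaction energy of -41.7 kcal/mol at PBE0-D3(BJ)/def2-TZVP//B3LYP-D3(BJ)/def2-SVP in the gas phase, in electronic energy, between the separate, relaxed molecules of the two sides. The last level has a reaction energy of -40.0 kcal/mol at ωB97X-D/def2-TZVP//B3LYP-D3(BJ)/def2-SVP in the gas phase, in electronic energy, between the separate, relaxed molecules of the two sides.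

How far does each barrier stand from the value at the geometry's own level? Taking the levels in the same order, with B3LYP-D3(BJ)/def2-SVP as the reference, B3LYP/6-31G(d)//B3LYP-D3(BJ)/def2-SVP gives a barrier, counted from the separated molecules, that is 8.9 kcal/mol higher, in electronic energy in the gas phase. For the next level, with B3LYP-D3(BJ)/def2-SVP as the reference, PBE0-D3(BJ)/def2-SVP//B3LYP-D3(BJ)/def2-SVP moves the barrier, counted from the separated molecules, by no more than 0.3 kcal/mol, in electronic energy in the gas phase: the two values count as about the same. Its partner with the other basis set comes next: with B3LYP-D3(BJ)/def2-SVP as the reference, PBE0-D3(BJ)/def2-TZVP//B3LYP-D3(BJ)/def2-SVP gives a barrier, counted from the separated molecules, that is 2.2 kcal/mol higher, in electronic energy in the gas phase. For the last level, with B3LYP-D3(BJ)/def2-SVP as the reference, ωB97X-D/def2-TZVP//B3LYP-D3(BJ)/def2-SVP gives a barrier, counted from the separated molecules, that is 5.9 kcal/mol higher, in electronic energy in the gas phase.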